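Question: along what path does the step `CC(C)[C:1]1=[CH:7][CH2:2][S:3](=O)(=O)[CH2:10][CH:8]=[C:9]1C>>CC(C)/[C:1](=[C:9](\C)[CH:8]=[CH2:10])[CH:7]=[CH2:2].O=[S:3]=O` run, which bonds change, and how high is its barrier?

Answer: C1 carries the isopropyl group and C9 the methyl group, and these two carbons are joined by a single bond. C1 is double-bonded to C7, and C9 is double-bonded to C8. Two methylene groups come next, C2 on C7 and C10 on C8, and both are bonded to S3, which carries two oxygen atoms. The seven ring atoms are C1, C7, C2, S3, C10, C8 and C9. The bonds that break are C2-S3 and C10-S3. C7-C2, C10-C8 and C9-C1 each rise to a double bond, while C1-C7 and C8-C9 each drop to a single bond.

The step drawn here, read from left to right, is a cheletropic loss of sulfur dioxide from a 2,7-dihydrothiepine 1,1-dioxide to a hexa-1,3,5-triene whose middle double bond is cis along the chain. In the triene that forms, the chain runs cis through the middle double bond, so the two other groups on that bond, one of them a methyl group, stand cis to each other; whether the bond is labelled E or Z depends only on the priority ranks of its groups.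

From the structures one would expect a single concerted stage through one transition state, with no intermediate. The forecaster reasoned that a thermally allowed fragmentation of this seven-membered ring should have a lower barrier than its five-membered counterpart. The forecaster judged the two halves nearly equivalent in electronic terms, but it expected the larger isopropyl group to make a difference. That side's bond, C2-S3, should lengthen slightly ahead of C10-S3, though the gap should stay small. The transition state should be central, with both bonds stretched but unbroken.

Turning to the calculation, barriers are counted from the minimum at the reactant end of the path; unless something else is named they are given in electronic energy, in the gas phase, at B3LYP-D3(BJ)/def2-SVP. Throughout, bond orders are Wiberg bond orders in the IAO basis and charges are IAO charges.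

How many stages does the path have? The blind forecast that the path would run in one stage holds: the path has a single stage.

Along the path, the bonds to watch are C10-S3 and C2-S3: 50% into the stretch of the path in which the bonds change, the electronic energy at B3LYP-D3(BJ)/def2-SVP in the gas phase stands at 22.7 kcal/mol above the minimum at the reactant end of the path; C10-S3 is 2.51 Å long (bond order 0.20), C2-S3 is 2.27 Å long (0.33).

Where does the transition state lie? The transition state lies at 51% of the stretch of the path in which the bonds change. For its character, the blind forecast that the transition state would be central does not hold: the two breaking bonds have made 66% of their change in bond order at the transition state, on average: by that measure (under 40% early, over 60% late) it is late; where it lies on the way, in per cent of the stretch, is another measure.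

How high is the barrier? One figure is a barrier in electronic energy above the minimum at the reactant end of the path at ωB97M-V/def2-TZVP//B3LYP-D3(BJ)/def2-SVP in the gas phase that comes to 39.7 kcal/mol. The second figure is a barrier in electronic energy above the minimum at the reactant end of the path at B3LYP-D3(BJ)/def2-SVP in the gas phase that comes to 22.8 kcal/mol. The blind forecast of 26.0 kcal/mol for the barrier in electronic energy above the minimum at the reactant end of the path at B3LYP-D3(BJ)/def2-SVP in the gas phase lies 3.2 kcal/mol over the calculated value.

Do C10-S3 and C2-S3 change together or one after the other? The blind forecast that C2-S3 would change before C10-S3 along the path has the numbers leaning against it: the lengths and bond orders put C10-S3 ahead, though not by enough on every measure for a firm call.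

Next on the path stand C10-S3 and C2-S3 once more: 76% into the stretch of the path in which the bonds change, the electronic energy at B3LYP-D3(BJ)/def2-SVP in the gas phase stands at 20.3 kcal/mol above the minimum at the reactant end of the path; C10-S3 is 2.77 Å long (bond order 0.07), C2-S3 is 2.58 Å long (0.13). At 76% of that stretch the path is not yet at its end: the energy there lies 5.4 kcal/mol above the minimum at the product end of the path. The calculation closes with a reaction energy in electronic energy between the minima at the two ends of the path at B3LYP-D3(BJ)/def2-SVP in the gas phase that comes to 14.9 kcal/mol. With the geometries unchanged, a better level, ωB97M-V/def2-TZVP, gives this step a reaction energy of +25.7 kcal/mol.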